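Student: In this chain, which atom does the hydrogen leave, which atom receives it, and what happens to the bonds between those two atoms?

Tutor: Let us start from the drawing and the groups that sit on it: `CO/[CH:6]=[C:10](C)/[CH:4]=[CH:3]\[CH:8]=[CH:11]/[CH3:1]>>CO[CH2:6]/[C:10](C)=[CH:4]\[CH:3]=[CH:8]/[CH:11]=[CH2:1]`.

As drawn, from left to right, this step is a [1,7]-sigmatropic hydrogen shift.

The reactant, `[CH3:1]\[CH:11]=[CH:8]/[CH:3]=[CH:4]\[C:10](C)=[CH:6]\OC`, is an open chain of seven carbons, running C1, C11, C8, C3, C4, C10, C6. At one end stands C1, a methyl carbon with three hydrogens, and H1 is one of them. Its neighbour C11 bears a single hydrogen and no other group, and the same is true of C8, C3 and C4. At the other end stands C6, which bears one hydrogen and a methoxy group, attached through oxygen. Its neighbour C10 bears a methyl group and no hydrogen. The drawing has three carbon-carbon double bonds in the chain, and single bonds alternate with them. Both structures are neutral, and neither holds a ring.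

Now take the changes one at a time. H1-C1 breaks, and H1-C6 forms, which carries this hydrogen from one end of the chain to the other. The carbon skeleton stays as drawn, and so do the methoxy group and the methyl group on C10. The double bonds each shift by one place along the chain. C10-C6 drops to a single bond. C3-C4 drops to a single bond. C11-C8 drops to a single bond. C1-C11 rises to a double bond. C4-C10 rises to a double bond. C8-C3 rises to a double bond.

What is new in the product, `[CH2:1]=[CH:11]/[CH:8]=[CH:3]\[CH:4]=[C:10](\C)[CH2:6]OC`, is a methylene end at C1 and a saturated C6, which now bears two hydrogens and the methoxy group.

B3LYP-D3(BJ)/def2-SVP for energies, geometries and harmonic frequencies alike, an ideal gas at 298.15 K and 1 atm; in this class one molecule passes through the saddle point, and barriers count from the reactant at its lowest located minimum.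

The Gibbs free energy of activation is the electronic barrier plus the changes in zero-point energy and thermal enthalpy, plus the entropy term, which is minus the temperature times the change in entropy.

This reaction's barrier: 23.5 kcal/mol in electronic energy, 23.0 kcal/mol in free energy; the correction is -0.5 kcal/mol.

Four in five of 333 counted reactions of the class show a correction from -1.4 kcal/mol to 0.0 kcal/mol, median -0.6 kcal/mol; here it lies inside that range.

Taking 0.6 kcal/mol off the electronic barrier of each of these reactions gave the one in free energy to within 0.8 kcal/mol in at least four cases in five: the margin to keep.

23.5 kcal/mol less 0.6 kcal/mol leaves 22.9 kcal/mol; computed: 23.0 kcal/mol; the gap, 0.1 kcal/mol, lies inside the margin.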